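Student: For `CC(=O)/[CH:4]=[CH:7]/[CH:5]=[CH:2]/COC[CH:9]=[CH2:1]>>CC(=O)[C@@H:4]1[CH2:1][C@@H:9]2COC[C@@H:2]2[CH:5]=[CH:7]1`, how high is the barrier, and how far does that number differ from one level of theory to another?

Tutor: Let us begin with the bonds. C2-C9 forms and C4-C1 forms. Around them, C5-C7 rises to a double bond, while C2-C5, C7-C4 and C9-C1 each drop to a single bond. Now read the reactant along its chain. A carbonyl group stands on C4, and the chain runs on through C7 and C5 to C2, with double bonds at C7-C4 and C2-C5. From C2, a tether of two methylene groups around one oxygen reaches C9, which carries the double bond C9-C1. The product as drawn has a six-membered ring of carbons fused to a five-membered ring that holds one oxygen.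

The step drawn here, read from left to right, is an intramolecular Diels-Alder reaction.

The saddle point and the minima on both sides were optimised at B3LYP-D3(BJ)/def2-SVP, and every other level here is a single point on those geometries. At the saddle point the ring fusion is cis, and the carbonyl group on C4 is s-cis, its oxygen on the same side of its bond to C4 as the double bond C7-C4.

Three questions are open now. What does each of the other levels do to the barrier? How high does the barrier stand at each level? And what reaction energy belongs to each?

One convention comes ahead of any number: unless the sentence names something else, read every energy as electronic energy at B3LYP-D3(BJ)/def2-SVP in the gas phase and every barrier as measured from the reactant at its lowest located minimum.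

The first single point keeps the functional of the optimisation and changes its basis set: with B3LYP-D3(BJ)/def2-SVP as the reference, B3LYP-D3(BJ)/def2-TZVP//B3LYP-D3(BJ)/def2-SVP gives a barrier, counted from the reactant at its lowest located minimum, that is 1.7 kcal/mol higher, in electronic energy in the gas phase. The second single point uses another functional and another basis set: with B3LYP-D3(BJ)/def2-SVP as the reference, M06-2X/6-311+G(d,p)//B3LYP-D3(BJ)/def2-SVP gives a barrier, counted from the reactant at its lowest located minimum, that is 2.3 kcal/mol higher, in electronic energy in the gas phase. The third uses another functional again and shares the basis set of the second: with B3LYP-D3(BJ)/def2-SVP as the reference, ωB97X-D/6-311+G(d,p)//B3LYP-D3(BJ)/def2-SVP gives a barrier, counted from the reactant at its lowest located minimum, that is 4.2 kcal/mol higher, in electronic energy in the gas phase.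

With the shifts told, we can take the heights themselves in the same order: on the geometries optimised at B3LYP-D3(BJ)/def2-SVP, the saddle point's and those of the minima on both sides, the barrier in electronic energy above the reactant at its lowest located minimum in the gas phase comes to 21.5 kcal/mol at B3LYP-D3(BJ)/def2-SVP, 23.2 kcal/mol at B3LYP-D3(BJ)/def2-TZVP, 23.8 kcal/mol at M06-2X/6-311+G(d,p) and 25.7 kcal/mol at ωB97X-D/6-311+G(d,p).

Now look past the saddle point to the product. For this step the calculation has a reaction energy that comes to -31.5 kcal/mol between the reactant and the product, each at its lowest located minimum, in electronic energy at B3LYP-D3(BJ)/def2-SVP in the gas phase. Next stands a reaction energy that comes to -25.7 kcal/mol between the reactant and the product, each at its lowest located minimum, in electronic energy at B3LYP-D3(BJ)/def2-TZVP//B3LYP-D3(BJ)/def2-SVP in the gas phase. Then comes a reaction energy that comes to -35.0 kcal/mol between the reactant and the product, each at its lowest located minimum, in electronic energy at M06-2X/6-311+G(d,p)//B3LYP-D3(BJ)/def2-SVP in the gas phase. The last single point gives a reaction energy that comes to -36.6 kcal/mol between the reactant and the product, each at its lowest located minimum, in electronic energy at ωB97X-D/6-311+G(d,p)//B3LYP-D3(BJ)/def2-SVP in the gas phase.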